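Five atoms make up the ring in which the bonds change at the saddle point of `[N-:1]=[N+:8]=[O:5].CC(=O)OCC[C:4]#[CH:2]>>CC(=O)OCC[c:4]1[o:5][n:8][n:1][cH:2]1`. Read along that ring, they are O5, N8 and N1 from `[N-:1]=[N+:8]=[O:5]`, then C2 and C4 from the triple bond of `[CH:2]#[C:4]CCOC(C)=O`. C4 carries the chain that ends in the ester group, and C2 carries a hydrogen. As drawn, from left to right, this step is a 1,3-dipolar cycloaddition of nitrous oxide to an alkyne. Two bonds form: O5-C4 at one end of the ring and N1-C2 at the other. In the product `CC(=O)OCC[c:4]1[cH:2][n:1][n:8][o:5]1`, the oxygen O5 stands next to C4, which keeps the chain, and N1 stands next to C2, which keeps its hydrogen.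

Before any barrier for this step is believed, one thing has to be known: at which level it was obtained. The saddle point and the minima on both sides were optimised at B3LYP-D3(BJ)/def2-SVP, and every other level named here is a single point on those geometries. Here the level is B3LYP-D3(BJ)/def2-SVP in the gas phase, energies are told in electronic energy and a barrier is measured from the separated molecules, save where something else is named.

How high is the barrier at the geometry's own level? The calculation arrives at a barrier of 22.5 kcal/mol in electronic energy above the separated molecules at B3LYP-D3(BJ)/def2-SVP in the gas phase. And what separates the two sides of the reaction? For the whole step it has a reaction energy that comes to -46.7 kcal/mol in electronic energy between the separate, relaxed molecules of the two sides at B3LYP-D3(BJ)/def2-SVP in the gas phase. A sceptic stops at neither figure. How far does the barrier differ from level to level, and what is the reaction energy at each?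

Begin with the two levels whose names open with the same functional as the geometry's own. What does B3LYP/6-31G(d) give? Its single points come to a barrier of 24.7 kcal/mol in electronic energy above the separated molecules at B3LYP/6-31G(d)//B3LYP-D3(BJ)/def2-SVP in the gas phase. Beside that barrier stands a reaction energy that comes to -46.4 kcal/mol in electronic energy between the separate, relaxed molecules of the two sides at B3LYP/6-31G(d)//B3LYP-D3(BJ)/def2-SVP in the gas phase. How large is the shift? In electronic energy in the gas phase, the change from B3LYP-D3(BJ)/def2-SVP to B3LYP/6-31G(d)//B3LYP-D3(BJ)/def2-SVP raises the barrier, counted from the separated molecules, by 2.2 kcal/mol.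

Does B3LYP-D3(BJ)/def2-TZVP return the same figures? Its single points come to a barrier of 25.9 kcal/mol in electronic energy above the separated molecules at B3LYP-D3(BJ)/def2-TZVP//B3LYP-D3(BJ)/def2-SVP in the gas phase. For the two sides of the reaction there is a reaction energy that comes to -40.6 kcal/mol in electronic energy between the separate, relaxed molecules of the two sides at B3LYP-D3(BJ)/def2-TZVP//B3LYP-D3(BJ)/def2-SVP in the gas phase. The shift needs stating too. In electronic energy in the gas phase, the change from B3LYP-D3(BJ)/def2-SVP to B3LYP-D3(BJ)/def2-TZVP//B3LYP-D3(BJ)/def2-SVP raises the barrier, counted from the separated molecules, by 3.4 kcal/mol.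

Now a different functional has to be questioned, and PBE0-D3(BJ)/def2-SVP comes next. The calculation yields a barrier of 22.9 kcal/mol in electronic energy above the separated molecules at PBE0-D3(BJ)/def2-SVP//B3LYP-D3(BJ)/def2-SVP in the gas phase. With it goes a reaction energy that comes to -52.5 kcal/mol in electronic energy between the separate, relaxed molecules of the two sides at PBE0-D3(BJ)/def2-SVP//B3LYP-D3(BJ)/def2-SVP in the gas phase. What is the shift this time? In electronic energy in the gas phase, the change from B3LYP-D3(BJ)/def2-SVP to PBE0-D3(BJ)/def2-SVP//B3LYP-D3(BJ)/def2-SVP moves the barrier, counted from the separated molecules, by 0.4 kcal/mol: the two values count as about the same.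

One level remains to be asked, M06-2X/def2-TZVP. Its single points come to a barrier of 31.3 kcal/mol in electronic energy above the separated molecules at M06-2X/def2-TZVP//B3LYP-D3(BJ)/def2-SVP in the gas phase. The two sides of the reaction stand at a reaction energy that comes to -43.1 kcal/mol in electronic energy between the separate, relaxed molecules of the two sides at M06-2X/def2-TZVP//B3LYP-D3(BJ)/def2-SVP in the gas phase. What, finally, is the shift against the geometry's own level? In electronic energy in the gas phase, the change from B3LYP-D3(BJ)/def2-SVP to M06-2X/def2-TZVP//B3LYP-D3(BJ)/def2-SVP raises the barrier, counted from the separated molecules, by 8.8 kcal/mol.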